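`CC(C)/[CH:4]=[S+:6]/[O-:7].C[C:5](C)=[CH:1]C=O`

One position changes through this series: the group on C1 of the alkene partner. Four groups are tried there: formyl, cyanomethyl, difluoromethyl and trifluoromethyl. Each alkene meets the same partner, `CC(C)/C=[S+]/[O-]`, and the formyl member starts from `CC(C)=CC=O`. How high is each barrier, and what else changes from member to member?

What do the four reactions share? The formyl reaction stands for all of them as drawn: `CC(C)/[CH:4]=[S+:6]/[O-:7].C[C:5](C)=[CH:1]C=O>>CC(C)[C@@H:4]1[S:6][O:7][C:5](C)(C)[C@H:1]1C=O`. Two bonds form, C4-C1 and O7-C5. C4-S6 drops to a single bond, and C1-C5 drops to a single bond. At the transition state of every member, the reacting atoms C4, S6, O7, C5 and C1 form a ring of five atoms.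

Where does the variation sit? The group hangs directly on C1, one of the two atoms of the new bond C4-C1. In all four members, C5 carries two methyl groups and C4 carries an isopropyl group. As drawn, the members fall into three sets. In the formyl member, the carbon attached to C1 has a double bond to oxygen. In the cyanomethyl member, that carbon is a methylene that carries the cyano group. In the difluoromethyl and trifluoromethyl members, that carbon bears two and three fluorine atoms, respectively.

How high are the barriers? Barriers are counted from the separated molecules; unless something else is named they are given in electronic energy, in the gas phase, at ωB97M-V/def2-TZVP//B3LYP-D3(BJ)/def2-SVP. For these four reactions, in rising order of the barrier in electronic energy above the separated molecules at ωB97M-V/def2-TZVP//B3LYP-D3(BJ)/def2-SVP in the gas phase: the formyl member, 13.8 kcal/mol; the difluoromethyl member, 16.1 kcal/mol, and the trifluoromethyl member, 16.1 kcal/mol, and the cyanomethyl member, 16.5 kcal/mol, about the same. The barriers span a range of 2.7 kcal/mol between the lowest and the highest value of the barrier in electronic energy above the separated molecules at ωB97M-V/def2-TZVP//B3LYP-D3(BJ)/def2-SVP in the gas phase in the series.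

Which other quantity changes from member to member? The reaction energy comes next. For the whole step, in rising order of the reaction energy in electronic energy between the separate, relaxed molecules of the two sides at ωB97M-V/def2-TZVP//B3LYP-D3(BJ)/def2-SVP in the gas phase: the difluoromethyl member, -39.5 kcal/mol, and the trifluoromethyl member, -38.9 kcal/mol, and the cyanomethyl member, -38.8 kcal/mol, about the same; the formyl member, -35.7 kcal/mol.

How far have the new bonds come at the saddle point? By bond order is meant the Wiberg bond order in the IAO basis, by charge the IAO charge, at B3LYP-D3(BJ)/def2-SVP. The transition state is early in all four members. In numbers, the two forming bonds have made 35% of their change in bond order on average at the transition state of the formyl member, and the two forming bonds have made 32% of their change in bond order on average at the transition state of the cyanomethyl member. Among the fluorine-bearing groups, the two forming bonds have made 33% of their change in bond order on average at the transition state of the difluoromethyl member, and the two forming bonds have made 34% of their change in bond order on average at the transition state of the trifluoromethyl member.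

What distance still separates C4 from C1 at that point? The optimised structures have C4-C1 at 2.30 Å at the transition state of the formyl member and C4-C1 at 2.22 Å at the transition state of the cyanomethyl member. The two fluorine-bearing members have C4-C1 at 2.25 Å at the transition state of the difluoromethyl member and C4-C1 at 2.28 Å at the transition state of the trifluoromethyl member.

How evenly do the two new bonds change? Across the series, in rising order of the synchronicity at the transition state: the cyanomethyl member, 0.82, and the difluoromethyl member, 0.86, about the same; the trifluoromethyl member, 0.93, and the formyl member, 0.94, about the same. Two members have a particular fact to add: at the transition state of the formyl member, O7-C5 and C4-C1 are about equally far along, and C4-C1 and O7-C5 are about equally far along at the transition state of the trifluoromethyl member.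

What charge does C1, the atom that bears the group, carry at the saddle point? The calculation places -0.24 e on C1 at the transition state of the formyl member and -0.16 e on C1 at the transition state of the cyanomethyl member. The two fluorine-bearing members carry -0.22 e on C1 at the transition state of the difluoromethyl member and -0.26 e on C1 at the transition state of the trifluoromethyl member. And at C4, in rising order of the charge on C4 at the transition state: the cyanomethyl member, -0.27 e, and the difluoromethyl member, -0.26 e, and the trifluoromethyl member, -0.26 e, about the same; the formyl member, -0.23 e.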